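`COC(=O)C[C:4]1=[C:1](C(=O)OC)[C@H:5]2O[C@@H:7]1[CH:6]=[CH:9]2`

Start with the bicycle in front of you. C1 carries an ester group directly, while C4 carries a methylene that bears a second ester group, and C1 and C4 share a double bond. C5 and C7 are the bridgeheads, linked by the oxygen bridge and carrying one hydrogen each. C5 is also bonded to C1 and C9, and C7 to C4 and C6. C6 and C9 share the other double bond.

Here is the step: `COC(=O)C[C:4]1=[C:1](C(=O)OC)[C@H:5]2O[C@@H:7]1[CH:6]=[CH:9]2>>COC(=O)C[C:4]#[C:1]C(=O)OC.o1[cH:5][cH:9][cH:6][cH:7]1`. The step drawn here, read from left to right, is a retro-Diels-Alder loss of an alkyne from a 7-oxanorbornadiene to a furan.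

What do the drawings demand of you? C5-C1 breaks and C7-C4 breaks. C4-C1 rises to a triple bond, C5-C9 rises to a double bond, C6-C7 rises to a double bond, and C9-C6 drops to a single bond.

What would you expect from that? The forecaster reasoned that the departing furan should recover part of its stabilisation already at the saddle point. It argued that the ester groups should polarise the breaking bonds and assist the cleavage. It thought that tightening the ring-held double bond into a triple bond should cost some energy. The forecaster expected a barrier held down by the first two effects. For the overall energy, the forecaster reasoned that breaking two sigma bonds should be costly. It expected the fragmentation to be uphill in electronic energy.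

So how high is the climb? Barriers are counted from the reactant at its lowest located minimum; unless something else is named they are given in electronic energy, in the gas phase, at ωB97M-V/def2-TZVP//B3LYP-D3(BJ)/def2-SVP. The calculation arrives at a barrier of 44.8 kcal/mol in electronic energy above the reactant at its lowest located minimum at ωB97M-V/def2-TZVP//B3LYP-D3(BJ)/def2-SVP in the gas phase. The blind forecast of 26.0 kcal/mol for the barrier in electronic energy above the reactant at its lowest located minimum at ωB97M-V/def2-TZVP//B3LYP-D3(BJ)/def2-SVP in the gas phase lies 18.8 kcal/mol under the calculated value. Where else could you start counting? Take the other end point of the count and you read a barrier of 44.8 kcal/mol in electronic energy above the minimum at the reactant end of the path at ωB97M-V/def2-TZVP//B3LYP-D3(BJ)/def2-SVP in the gas phase.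

Now change the level, keeping the same geometries. The barrier in electronic energy above the reactant at its lowest located minimum in the gas phase, always with the saddle point and the minima on both sides as optimised at B3LYP-D3(BJ)/def2-SVP, comes to 39.1 kcal/mol at B3LYP-D3(BJ)/def2-SVP, 41.5 kcal/mol at M06-2X/6-311+G(d,p), 42.6 kcal/mol at PBE0-D3(BJ)/def2-TZVP and 44.8 kcal/mol at ωB97M-V/def2-TZVP. Taken one at a time, going from B3LYP-D3(BJ)/def2-SVP to M06-2X/6-311+G(d,p)//B3LYP-D3(BJ)/def2-SVP, in electronic energy in the gas phase, raises the barrier, counted from the reactant at its lowest located minimum, by 2.4 kcal/mol. Likewise, going from B3LYP-D3(BJ)/def2-SVP to PBE0-D3(BJ)/def2-TZVP//B3LYP-D3(BJ)/def2-SVP, in electronic energy in the gas phase, raises the barrier, counted from the reactant at its lowest located minimum, by 3.5 kcal/mol.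

And the surroundings? Going from the gas phase to a conductor-like polarizable continuum model of acetonitrile at B3LYP-D3(BJ)/def2-SVP, in electronic energy, moves the barrier, counted from the reactant at its lowest located minimum, by 1.0 kcal/mol, which counts as about the same, and going from the gas phase to the SMD (solvation model based on density) continuum model of acetonitrile at B3LYP-D3(BJ)/def2-SVP, in electronic energy, moves the barrier, counted from the reactant at its lowest located minimum, by 0.7 kcal/mol, which counts as about the same. Next, going from the gas phase to a conductor-like polarizable continuum model of toluene at B3LYP-D3(BJ)/def2-SVP, in electronic energy, moves the barrier, counted from the reactant at its lowest located minimum, by 0.5 kcal/mol, which counts as about the same, and going from the gas phase to the SMD (solvation model based on density) continuum model of toluene at B3LYP-D3(BJ)/def2-SVP, in electronic energy, moves the barrier, counted from the reactant at its lowest located minimum, by 0.2 kcal/mol, which counts as about the same.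

Where does the step lead? The path ends at a reaction energy of 18.4 kcal/mol in electronic energy between the minima at the two ends of the path at ωB97M-V/def2-TZVP//B3LYP-D3(BJ)/def2-SVP in the gas phase. The same path also shows a reaction energy of 14.3 kcal/mol in electronic energy between the minima at the two ends of the path at B3LYP-D3(BJ)/def2-SVP in the gas phase. The free products stand at a reaction energy of 24.2 kcal/mol in electronic energy between the separate, relaxed molecules of the two sides at ωB97M-V/def2-TZVP//B3LYP-D3(BJ)/def2-SVP in the gas phase. The blind forecast of 10.0 kcal/mol for the reaction energy in electronic energy between the separate, relaxed molecules of the two sides at ωB97M-V/def2-TZVP//B3LYP-D3(BJ)/def2-SVP in the gas phase lies 14.2 kcal/mol under the calculated value.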